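Which bonds have to be made and which broken on the way through `C/[N+:4]([CH2-:7])=[CH:8]/C#N.COC(=O)[CH:2]=[CH2:5]>>COC(=O)[C@@H:2]1[CH2:7][N:4](C)[C@@H:8](C#N)[CH2:5]1`? Two bonds form, C8-C5 and C7-C2, and each joins a carbon of one molecule to a carbon of the other. The drawn double bonds C5-C2 and N4-C8 each drop to a single bond. No bond breaks outright, so both molecules stay whole and all their atoms end up in one product.

As drawn, from left to right, this step is a 1,3-dipolar cycloaddition of an azomethine ylide to an alkene.

What does the first molecule bring? The azomethine ylide `[CH2-:7]/[N+:4](C)=[CH:8]\C#N` offers a chain of three atoms: C7, N4 and C8. N4 stands in the middle of that chain and carries a formal positive charge. C7 is a methylene end with a formal negative charge. C8 is joined to N4 by a double bond as drawn.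

Which groups sit on or beside these atoms? C8 bears the cyano group and one hydrogen. C7 bears two hydrogens and no other group. A methyl group sits on N4, next to both ends of the chain.

What does the second molecule bring? The alkene `[CH2:5]=[CH:2]C(=O)OC` is methyl acrylate. C2 bears the ester group and one hydrogen, and C5 is a methylene end with two hydrogens.

How are the ends paired? C8-C5 joins the carbon with the cyano group to the methylene end of the alkene. C7-C2 joins the methylene end of the ylide to the carbon with the ester group.

What comes out? The product `COC(=O)[C@H:2]1[CH2:5][C@H:8](C#N)[N:4](C)[CH2:7]1` holds a saturated ring of five atoms, four carbons and one nitrogen. Going round it, one meets C2, C7, N4, C8 and C5. In this product N4 carries no formal charge and still holds its methyl group. C5 stands between the carbon with the ester group and the carbon with the cyano group, and C2 and C8 are both drawn with a defined configuration.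

Which transition state is at issue? The one computed for this step has the shape endo, with the ester carbonyl group s-cis to the double bond C5-C2. A path runs from this saddle point down to both ends, and the question left is how far C8-C5 and C7-C2 have come at the saddle point.

A bond's progress is the share made of its change in Wiberg bond order from end to end of the path; the energies, electronic, in the gas phase, at B3LYP-D3(BJ)/def2-SVP, count from the complex of the two partners. 2.8 kcal/mol up to the saddle point, -42.5 kcal/mol from end to end of the path. The saddle point has C8-C5 at 2.32 Å (bond order 0.31) and C7-C2 at 2.48 Å (bond order 0.23). At the saddle point the two forming bonds have come 24% of their way on the mean; its class, 258 steps computed alike, has a median of 27%, with eight of ten from 20% to 30%: this step lies inside that span. Cut in two at their median reaction energy, -43.0 kcal/mol, these steps stand so: the more downhill half has its saddle points at a median of 26%, the other half at 27%: within a point of each other: in this class the two halves do not part; this step is of the less downhill half. Three classes, computed alike and ordered by their median reaction energies, each with that median and, behind it, the median of how far the bonds have come at its saddle points: this step's own class, 258 steps: -43.0 kcal/mol, 27%; 657 steps of the kind a 1,3-dipolar cycloaddition of a diazo compound to an alkene: -23.3 kcal/mol, 34%; 284 steps of the kind a four-electron ring opening of a 1-azetine: -6.2 kcal/mol, 46%. On a next step of this step's class allow for 7 points to either side of the class's median: eight of ten or more of its steps lie within that. For steps of this kind the more reliable ωB97M-V/def2-TZVP puts the reaction energy about 9 kcal/mol lower than B3LYP-D3(BJ)/def2-SVP does, which would make it about -52 kcal/mol for this step. At ωB97M-V/def2-TZVP the median reaction energy for this step's class would be about -52 kcal/mol in place of -43.0 kcal/mol. At ωB97M-V/def2-TZVP the median reaction energy for the 1,3-dipolar cycloaddition of a diazo compound to an alkene would be about -31 kcal/mol in place of -23.3 kcal/mol.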